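`C[C:6]1=[C:7](C(F)(F)F)[C:1](=[O:8])[C:2](=[O:3])[N:5]1C`

As drawn, the ring nitrogen N5 carries a methyl group, C6 carries another methyl group, and C7 carries a trifluoromethyl group, in `C[C:6]1=[C:7](C(F)(F)F)[C:1](=[O:8])[C:2](=[O:3])[N:5]1C>>C/[C:6]([C:7](C(F)(F)F)=[C:1]=[O:8])=[N:5]\C.[C-:2]#[O+:3]`. The step drawn here, read from left to right, is a loss of carbon monoxide from a pyrrole-2,3-dione to an imidoylketene. The reactant is a five-membered ring of four carbons and one nitrogen, and two adjacent carbons of that ring each carry a carbonyl oxygen. C2 bears O3 and is bonded to N5 and C1, while C1 bears O8 and is bonded to C7. C6 and C7 share a carbon-carbon double bond. Two bonds break: N5-C2 and C2-C1. C2 and O3 leave as carbon monoxide, one of the two products, drawn with a triple bond, a formal negative charge on C2 and a formal positive charge on O3. The other product is the open-chain imidoylketene. In it, N5-C6 rises to a double bond, C7-C6 drops to a single bond, and C1-C7 rises to a double bond. C1 carries two double bonds in this product, one to C7 and one to O8. No new bond joins atoms that were unbonded in the reactant. The geometries come from B3LYP-D3(BJ)/def2-SVP and stay the same at both levels; each reaction energy is taken between the separate, relaxed molecules of the two sides; all energies are electronic energies in the gas phase. This step's reaction energy reads 43.0 kcal/mol at B3LYP-D3(BJ)/def2-SVP and 32.6 kcal/mol at ωB97M-V/def2-TZVP: a shift of -10.4 kcal/mol. Among the 226 steps counted for this class, the same change of level shifts the reaction energy by -10.5 kcal/mol in the median, by -11.2 kcal/mol to -9.6 kcal/mol in eight of ten; this step, one of those counted, lies inside that span. Given a further step of the class, take 10.5 kcal/mol off its reaction energy at B3LYP-D3(BJ)/def2-SVP to estimate the one at ωB97M-V/def2-TZVP, with a margin of 0.9 kcal/mol (how far the span above reaches from its median); it is the shift's spread that the margin measures: how near either level comes to the true value is another matter. This step by the rule: 43.0 kcal/mol less 10.5 kcal/mol comes to 32.5 kcal/mol; the calculation at ωB97M-V/def2-TZVP has 32.6 kcal/mol; the difference, 0.1 kcal/mol, is inside the margin.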